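Take the step `O=C[C:8](=[CH2:5])[CH2:4][O:3][S@@:9](=O)c1ccccc1>>O=C[C:8]([CH2:5][S:9](=O)(c1ccccc1)=[O:3])=[CH2:4]`: the bond C5-S9 has to form and the bond C4-O3 has to break. As drawn, from left to right, this step is a [2,3] rearrangement of an allyl sulfinate to an allyl sulfone. What happens to the atoms in between? Read the two drawings side by side. In the reactant, C8 carries the aldehyde group and is double-bonded to the methylene end C5. C4 links C8 to O3, O3 is bonded to the sulfur S9, and S9 also bears a phenyl ring and another oxygen. In the product, C5-C8 drops to a single bond, C8-C4 rises to a double bond, and O3-S9 rises to a double bond. The sulfur now carries two oxygens and the phenyl ring, and it is bonded to C5.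

The calculation locates a saddle point for this step, and there the reacting atoms C5, C8, C4, O3 and S9 form a ring of five atoms. That saddle point and the minima on both sides were optimised at B3LYP-D3(BJ)/def2-SVP, and each other level you meet here is a single point on those structures. So you have three open questions. How high is the saddle point above the reactant? Where does the product lie relative to the reactant? And how far do these two numbers differ from level to level?

Energies are given in electronic energy at B3LYP-D3(BJ)/def2-SVP in the gas phase and a barrier is counted from the reactant at its lowest located minimum, unless something else is named. Start with the height: the calculation gives a barrier of 36.8 kcal/mol in electronic energy above the reactant at its lowest located minimum at B3LYP-D3(BJ)/def2-SVP in the gas phase. For the two ends of the path, you get a reaction energy that comes to 2.4 kcal/mol in electronic energy between the reactant and the product, each at its lowest located minimum at B3LYP-D3(BJ)/def2-SVP in the gas phase.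

Now take the other levels, one functional after another. What does the first of them give for the saddle point? You find a barrier of 32.3 kcal/mol in electronic energy above the reactant at its lowest located minimum at B3LYP/6-31G(d)//B3LYP-D3(BJ)/def2-SVP in the gas phase. The two ends of the path stand at a reaction energy that comes to -1.6 kcal/mol in electronic energy between the reactant and the product, each at its lowest located minimum at B3LYP/6-31G(d)//B3LYP-D3(BJ)/def2-SVP in the gas phase. Set against B3LYP-D3(BJ)/def2-SVP, B3LYP/6-31G(d)//B3LYP-D3(BJ)/def2-SVP lowers the barrier, counted from the reactant at its lowest located minimum, by 4.5 kcal/mol; both barriers are in electronic energy in the gas phase.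

The next level keeps that basis set and takes another functional. Here the saddle point stands at a barrier of 41.4 kcal/mol in electronic energy above the reactant at its lowest located minimum at M06-2X/6-31G(d)//B3LYP-D3(BJ)/def2-SVP in the gas phase. For the two ends, you read a reaction energy that comes to -0.2 kcal/mol in electronic energy between the reactant and the product, each at its lowest located minimum at M06-2X/6-31G(d)//B3LYP-D3(BJ)/def2-SVP in the gas phase. Set against B3LYP-D3(BJ)/def2-SVP, M06-2X/6-31G(d)//B3LYP-D3(BJ)/def2-SVP raises the barrier, counted from the reactant at its lowest located minimum, by 4.6 kcal/mol; both barriers are in electronic energy in the gas phase.

The last level brings a different functional and a different basis set. What do you find there? The saddle point comes with a barrier of 35.2 kcal/mol in electronic energy above the reactant at its lowest located minimum at ωB97X-D/def2-TZVP//B3LYP-D3(BJ)/def2-SVP in the gas phase. The two ends of the path give a reaction energy that comes to -13.7 kcal/mol in electronic energy between the reactant and the product, each at its lowest located minimum at ωB97X-D/def2-TZVP//B3LYP-D3(BJ)/def2-SVP in the gas phase. Set against B3LYP-D3(BJ)/def2-SVP, ωB97X-D/def2-TZVP//B3LYP-D3(BJ)/def2-SVP lowers the barrier, counted from the reactant at its lowest located minimum, by 1.6 kcal/mol; both barriers are in electronic energy in the gas phase.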